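In `C[C@H](c1cccc(C(F)(F)F)c1)[CH:6]=[O+:5][BH3-:4]>>C[C@H](c1cccc(C(F)(F)F)c1)[CH2:6][O:5][BH2:4]`, the bond to be made is H4-C6 and the bond to be broken is B4-H4.

As drawn, from left to right, this step is a hydride shift from boron to carbon in the Lewis adduct of a borane and a carbonyl compound.

What is the reactant? It is a single molecule, an aldehyde bound through its oxygen to a borane. O5 has two neighbours as drawn, with a double bond to C6 and a single bond to B4. The formal charges stand on these same atoms: a positive charge on O5 and a negative charge on B4. They cancel, and the molecule as a whole is neutral.

What sits at boron? B4 bears three hydrogens, and H4 is one of them. O5 is the one further neighbour of B4.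

What sits at the carbon that receives H4? C6 bears one hydrogen and O5, and its third neighbour is a stereocentre. That stereocentre carries a hydrogen, a methyl group and a benzene ring, and the ring has a trifluoromethyl group in the meta position. These groups are drawn the same on both sides of the arrow.

Which atoms does H4 connect? B4 and C6 have no bond to each other as drawn, and O5 stands between them. H4 starts on one neighbour of O5 and ends on the other.

What is new in the product, `[BH2:4][O:5][CH2:6][C@H](C)c1cccc(C(F)(F)F)c1`? The new bond H4-C6 makes C6 a methylene carbon with two hydrogens. C6-O5 drops to a single bond. B4 now bears two hydrogens, and B4 and O5 are formally neutral.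

Counted from the reactant at its lowest located minimum: electronic energies, gas phase, geometries from B3LYP-D3(BJ)/def2-SVP throughout.

-0.9 kcal/mol: by so much this step's barrier moves from B3LYP-D3(BJ)/def2-SVP, 15.1 kcal/mol, to B3LYP-D3(BJ)/def2-TZVP, 14.2 kcal/mol.

Among the 30 steps of its class computed alike the median move is -0.7 kcal/mol; between -1.2 kcal/mol and -0.4 kcal/mol lie eight of ten: this step lies inside that span.

A next step of this class computed alike: its barrier at B3LYP-D3(BJ)/def2-SVP plus the class's median, give or take 0.5 kcal/mol, is what to expect at B3LYP-D3(BJ)/def2-TZVP: it held in eight of ten or more of these steps.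

For this step too the sum came within the allowance: 14.4 kcal/mol, 0.2 kcal/mol from its barrier at B3LYP-D3(BJ)/def2-TZVP.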